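`C[C:5](C)=[N+:2]=[N-:9].Clc1ccccc1C[C:4]#[CH:8]`

The bonds we have to make join C5 and N9 of `C[C:5](C)=[N+:2]=[N-:9]` to the two alkyne carbons, C4 and C8, of `Clc1ccccc1C[C:4]#[CH:8]`. Two bonds form on any pairing, and none breaks outright as drawn; what gives way is multiple bonding. C5-N2 drops to a single bond, and the triple bond C4-C8 ends as a double bond. Let us keep the atoms straight on the board. C5 carries the two methyl groups, N2 stands between C5 and N9 and takes no new partner, C4 carries the chlorobenzyl group, and C8 carries its hydrogen.

Now the fork. The diazo unit has two reacting ends and the alkyne has two, so there are two ways to pair them. In the substituted carbon at carbon path, C5-C4 and N9-C8 form, and we arrive at `C[C:5]1(C)[N:2]=[N:9][CH:8]=[C:4]1Cc1ccccc1Cl`. In the substituted carbon at nitrogen path, the pairing is crossed: C5-C8 and N9-C4 form, and we arrive at `C[C:5]1(C)[CH:8]=[C:4](Cc2ccccc2Cl)[N:9]=[N:2]1`. Both products are drawn with a five-membered ring of C5, N2, N9, C4 and C8. They differ in where the chlorobenzyl group stands: on the ring atom next to C5 in one, on the ring atom next to N9 in the other.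

What do we want to know? How far have the new bonds come on each path? How high is each barrier? And how do the two products compare in energy?

Let us walk along the substituted carbon at carbon path, where the reacting atoms form a ring of five atoms at the saddle point. The computed structure has 2.32 Å for C5-C4 and 2.27 Å for N9-C8 at the transition state of the substituted carbon at carbon path. For how far these bonds have changed we need a measure, and the bond orders are of Wiberg's kind, in the IAO basis, at B3LYP-D3(BJ)/def2-SVP. On that measure, C5-C4 stands at 28% of its change in bond order at the transition state of the substituted carbon at carbon path, and N9-C8 stands at 24% of its change in bond order.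

Now we turn to the crossed pairing, where the reacting atoms again form a ring of five atoms at the saddle point. The optimised structure has 2.25 Å for C5-C8 and 2.39 Å for N9-C4 at the transition state of the substituted carbon at nitrogen path. In the same terms, C5-C8 stands at 28% of its change in bond order, and N9-C4 stands at 20% of its change in bond order.

Where do these saddle points stand along their paths? The transition state is early in both paths.

Next we need heights. Here the level is ωB97M-V/def2-TZVP//B3LYP-D3(BJ)/def2-SVP in the gas phase, energies are told in electronic energy and a barrier is measured from the separated molecules, save where something else is named. What does each path come to? The barrier in electronic energy above the separated molecules at ωB97M-V/def2-TZVP//B3LYP-D3(BJ)/def2-SVP in the gas phase on the substituted carbon at carbon path, 13.2 kcal/mol, and that on the substituted carbon at nitrogen path, 12.5 kcal/mol, are about the same. As a gap, the barrier in electronic energy above the separated molecules at ωB97M-V/def2-TZVP//B3LYP-D3(BJ)/def2-SVP in the gas phase of the substituted carbon at nitrogen path and that of the substituted carbon at carbon path lie 0.7 kcal/mol apart, which counts as about the same. What goes on the board as the verdict? The substituted carbon at nitrogen path and the substituted carbon at carbon path lie too close to name a winner.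

Turning to the two products, the reaction energy in electronic energy between the separate, relaxed molecules of the two sides at ωB97M-V/def2-TZVP//B3LYP-D3(BJ)/def2-SVP in the gas phase on the substituted carbon at carbon path, -60.5 kcal/mol, and that on the substituted carbon at nitrogen path, -61.4 kcal/mol, are about the same. Then we look at the pair of barriers at the level of the geometries, where the barrier in electronic energy above the separated molecules at B3LYP-D3(BJ)/def2-SVP in the gas phase on the substituted carbon at carbon path, 9.2 kcal/mol, and that on the substituted carbon at nitrogen path, 9.6 kcal/mol, are about the same.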